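Two bonds are at stake in `C1=Cc2c(OC1(C)C)c(c(c[c:1]2[O-:9])OC)C(=O)C.[CH3:6][Br:4]>>[O:9]([c:1]1cc(c(C(=O)C)c2OC(C=Cc12)(C)C)OC)[CH3:6].[Br-:4]`: O9-C6 forms and C6-Br4 breaks. The step is a halide displacement at carbon by an aryloxide. On the left, O9 carries the negative charge and is bonded to the ring atom C1, while C6 is the methyl carbon bonded to Br4. On the right, O9 is bonded to both C1 and C6, and Br4 is a bromide anion. Between these two pictures lies a saddle point, and several numbers can be quoted for that one structure. How high is it? Which kind of energy does the height refer to, and from which zero is it counted?

For the first number, energies are gas-phase electronic energy, measured from the separated molecules, unless noted. The structures and energies stem from OrbMol v2, which is a neural network potential. The step has a barrier that comes to 4.1 kcal/mol above the separated molecules, in electronic energy. The path started from one starting conformer.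

The next kind of energy on hand is the free energy. In the treatment of low modes after Grimme, the entropy of each vibration lies between that of a harmonic oscillator and that of a free rotor, closer to the rotor the softer the vibration, while zero-point energy and enthalpy stay harmonic. With this treatment, the step has a barrier that comes to 16.1 kcal/mol above the isolated molecules, in free energy (low modes treated after Grimme, 1 atm and 298 K). Free energy in place of electronic energy lifts the barrier counted from the separated molecules by 12.0 kcal/mol.

Now the zero. Two partners offer two candidates: the molecules apart, and the pair held in contact as a minimum. What does the second zero give? Here this step has a barrier that comes to 12.6 kcal/mol above the complex of both partners, in electronic energy. Counting from the complex of the two partners instead of the isolated molecules puts 8.5 kcal/mol on the electronic barrier. For the free energy, the step has a barrier that comes to 14.3 kcal/mol above the partners' complex, in free energy. The potential stands in for ωB97M-V with def2-TZVPD.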